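`C/[N:2]=[C:4](\C1CC1)[O:6][C:5](C)=O`

Which bonds have to be made and broken among N2, C5 and O6? Read them off the reaction as drawn: `C/[N:2]=[C:4](\C1CC1)[O:6][C:5](C)=O>>C[N:2]([C:4](C1CC1)=[O:6])[C:5](C)=O`. As drawn, from left to right, this step is a Mumm rearrangement. On the left you have one molecule, an isoimide, and on the right one molecule again, an imide, built from the same atoms. What is new on the right? N2-C5 forms. What is gone? O6-C5 breaks. And what is C5? It is the carbonyl carbon of an acetyl group, held to O6 on the left and to N2 on the right. Now look at the atoms at either end of that exchange. On the left, O6 is a bridge between two carbons, C4 and C5; on the right it is a carbonyl oxygen, and C4-O6 rises to a double bond. On the left, N2 is an imine-type nitrogen with a methyl group on it; then C4-N2 drops to a single bond. What does N2 become? You get an imide nitrogen with three carbon neighbours: the methyl carbon, C4 and C5. And what hangs on C4? A cyclopropyl ring, attached through one of its carbons. Energies, geometries and harmonic frequencies alike come from B3LYP-D3(BJ)/def2-SVP, gas phase; the class is one in which one molecule becomes another; the two reaction energies told here are taken between the reactant and the product, each at its lowest located minimum, as the product side's energy less the reactant side's. This step's reaction energy is -20.7 kcal/mol in electronic energy and -19.4 kcal/mol with zero-point energy: a correction of +1.3 kcal/mol. With the count of molecules unchanged no vibration is won from free motion or lost to it; each vibration holds zero-point energy even at absolute zero, and the correction comes from how stiff the vibrations are on either side. Over 14,077 computed steps of every class in which one molecule becomes another (up to 26 non-hydrogen atoms), the middle one of the corrections is 0.0 kcal/mol; four in five stay between -0.9 kcal/mol and +1.8 kcal/mol; so a step of no known class is estimated by its electronic reaction energy unchanged, with 1.8 kcal/mol as the margin. For the 147 steps counted in this class alone the correction has a median of +0.9 kcal/mol and spans +0.4 kcal/mol to +1.1 kcal/mol in four cases of five; this step lies over that range. For a further step of the class: add 0.9 kcal/mol to its electronic reaction energy to obtain the one with zero-point energy; margin 0.5 kcal/mol, that range's farthest reach from its median; the two margins come from how far the corrections scatter; the error of the level itself is in neither. Here the rule by the count of molecules leaves -20.7 kcal/mol as it stands, and the calculation gives -19.4 kcal/mol: a gap of 1.3 kcal/mol, inside that rule's margin of 1.8 kcal/mol. With the class's median instead, -20.7 kcal/mol plus 0.9 kcal/mol makes -19.8 kcal/mol, 0.4 kcal/mol away from the computed -19.4 kcal/mol, inside the class's margin of 0.5 kcal/mol; here the class's rule comes nearer; a step beyond the end of the class's range that lies nearer the median can still lie inside the class's margin, which is that range's longer side.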